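`CC(C)[C:9]#[N+:8][O-:3].C[C:1]#[C:4]Br`

I start with the two molecules as drawn. In the first one, C9 carries an isopropyl group. C9 is joined to N8, and N8 is joined to O3. N8 bears the positive formal charge and O3 the negative one. In the second molecule, a triple bond joins C1 and C4. C1 carries a methyl group and C4 carries a bromine.

I write the step down: `CC(C)[C:9]#[N+:8][O-:3].C[C:1]#[C:4]Br>>CC(C)[c:9]1[n:8][o:3][c:1](C)[c:4]1Br`.

As drawn, from left to right, this step is a 1,3-dipolar cycloaddition of a nitrile oxide to an alkyne.

Two bonds form, C9-C4 and O3-C1. So C4, with its bromine, ends up bonded to the isopropyl-bearing C9, and C1, with its methyl group, ends up bonded to O3. At the saddle point, the reacting atoms form a ring of five atoms: C9, N8, O3, C1 and C4.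

Now I fix the geometry. The saddle point and the minima on both sides were optimised at B3LYP-D3(BJ)/def2-SVP, and every other level is a single point on those geometries. Two questions are open. How high is this saddle point above the separated molecules? How far does that number differ from level to level?

The level is B3LYP-D3(BJ)/def2-SVP in the gas phase, the energies are given in electronic energy and a barrier is counted from the separated molecules, unless something else is named.

I take the shifts first. I begin by keeping the basis set and changing the functional. With B3LYP-D3(BJ)/def2-SVP as the reference, PBE0-D3(BJ)/def2-SVP//B3LYP-D3(BJ)/def2-SVP moves the barrier, counted from the separated molecules, by no more than 0.8 kcal/mol, in electronic energy in the gas phase: the two values count as about the same. I keep that basis set and take one more functional. With B3LYP-D3(BJ)/def2-SVP as the reference, ωB97X-D/def2-SVP//B3LYP-D3(BJ)/def2-SVP gives a barrier, counted from the separated molecules, that is 4.5 kcal/mol higher, in electronic energy in the gas phase. Now I change functional and basis set at once. With B3LYP-D3(BJ)/def2-SVP as the reference, ωB97M-V/def2-TZVP//B3LYP-D3(BJ)/def2-SVP gives a barrier, counted from the separated molecules, that is 4.4 kcal/mol higher, in electronic energy in the gas phase.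

Now I want the barriers themselves, in the same order. My reference is a barrier that comes to 10.0 kcal/mol above the separated molecules, in electronic energy at B3LYP-D3(BJ)/def2-SVP in the gas phase. Next I write down a barrier that comes to 10.8 kcal/mol above the separated molecules, in electronic energy at PBE0-D3(BJ)/def2-SVP//B3LYP-D3(BJ)/def2-SVP in the gas phase. Then I note a barrier that comes to 14.5 kcal/mol above the separated molecules, in electronic energy at ωB97X-D/def2-SVP//B3LYP-D3(BJ)/def2-SVP in the gas phase. The remaining entry is a barrier that comes to 14.4 kcal/mol above the separated molecules, in electronic energy at ωB97M-V/def2-TZVP//B3LYP-D3(BJ)/def2-SVP in the gas phase.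

One question remains, at the far end of the step. What does each level give for the reaction energy? I begin with a -85.4 kcal/mol reaction energy between the separate, relaxed molecules of the two sides, in electronic energy at B3LYP-D3(BJ)/def2-SVP in the gas phase. Next comes a -92.3 kcal/mol reaction energy between the separate, relaxed molecules of the two sides, in electronic energy at PBE0-D3(BJ)/def2-SVP//B3LYP-D3(BJ)/def2-SVP in the gas phase. Then I note a -90.4 kcal/mol reaction energy between the separate, relaxed molecules of the two sides, in electronic energy at ωB97X-D/def2-SVP//B3LYP-D3(BJ)/def2-SVP in the gas phase. I finish with a -88.7 kcal/mol reaction energy between the separate, relaxed molecules of the two sides, in electronic energy at ωB97M-V/def2-TZVP//B3LYP-D3(BJ)/def2-SVP in the gas phase.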